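`C/[C:6]([C:7](=[O:3])[O:8]N)=[CH:4]\N`

Two bonds carry this step. C4-O8 forms and C7-O8 breaks, so the oxygen O8, with the amino group it bears, moves from the carbonyl carbon C7 over to C4. The starting material is `C/[C:6]([C:7](=[O:3])[O:8]N)=[CH:4]\N`. In it C7 holds the carbonyl oxygen O3 and the ester-type oxygen O8, and C7 is attached to C6. C6 bears a methyl group and is drawn with a double bond to C4, which in turn bears an amino group and one hydrogen. The product is `C[C:6](=[C:7]=[O:3])[C@@H:4](N)[O:8]N`. There C6-C4 drops to a single bond, C7-C6 rises to a double bond, and C7 is left with two double bonds, one to C6 and one to O3. C4 has become a carbon with four single bonds, to C6, to its nitrogen, to its hydrogen and to O8.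

The atoms that take part are O8, C7, C6 and C4. At the saddle point these reacting atoms form a ring of four atoms.

A chemist who reads a barrier for such a migration reads a barrier at some level of theory. How high is the climb here? How many kilocalories does the number move when the same structures are evaluated at another level? And what does the product cost against the starting material?

The convention comes first: the level is B3LYP-D3(BJ)/def2-SVP in the gas phase and the energies are given in electronic energy, unless something else is named; a barrier is counted from the minimum at the reactant end of the path.

Now the shifts. For the change to the other hybrid with a triple-zeta basis, the calculation gives this result: in electronic energy in the gas phase, the change from B3LYP-D3(BJ)/def2-SVP to M06-2X/def2-TZVP//B3LYP-D3(BJ)/def2-SVP raises the barrier, counted from the minimum at the reactant end of the path, by 4.6 kcal/mol. For the range-separated level, again as the calculation gives it, in electronic energy in the gas phase, the change from B3LYP-D3(BJ)/def2-SVP to ωB97M-V/def2-TZVP//B3LYP-D3(BJ)/def2-SVP raises the barrier, counted from the minimum at the reactant end of the path, by 1.6 kcal/mol.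

Then the barriers themselves, in the same order of levels. According to the calculation, with the saddle point and the minima on both sides kept as optimised at B3LYP-D3(BJ)/def2-SVP, the barrier in electronic energy above the minimum at the reactant end of the path in the gas phase comes to 53.6 kcal/mol at B3LYP-D3(BJ)/def2-SVP, 58.2 kcal/mol at M06-2X/def2-TZVP and 55.2 kcal/mol at ωB97M-V/def2-TZVP.

The reaction energies remain. At the geometry's own level the calculation gives a reaction energy in electronic energy between the minima at the two ends of the path at B3LYP-D3(BJ)/def2-SVP in the gas phase that comes to 35.9 kcal/mol. The next level yields a reaction energy in electronic energy between the minima at the two ends of the path at M06-2X/def2-TZVP//B3LYP-D3(BJ)/def2-SVP in the gas phase that comes to 32.7 kcal/mol. The third calculation gives a reaction energy in electronic energy between the minima at the two ends of the path at ωB97M-V/def2-TZVP//B3LYP-D3(BJ)/def2-SVP in the gas phase that comes to 32.6 kcal/mol.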